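A: Take the step as drawn: `O=[S@:4]1[O:5][CH2:8][CH:9]=[CH:1][C@@H:7]1c1ccccn1>>O=[S:4]=[O:5].c1ccc(/[CH:7]=[CH:1]/[CH:9]=[CH2:8])nc1`. On seeing that ring, the forecaster thought of the carbon-sulfur bond at the pyridyl-bearing carbon.

B: Before we follow that thought, what can be read off the drawing?

A: The ring has six atoms: S4, O5, C8, C9, C1 and C7. S4 carries an exocyclic oxygen, C7 carries the pyridyl group, and C8 is a plain methylene. C7-S4 breaks and C8-O5 breaks. C7-C1, C9-C8 and O5-S4 rise to double bonds, and C1-C9 drops to a single bond. The products are `O=S=O` and `C=C/C=C/c1ccccn1`.

A: The step drawn here, read from left to right, is a retro-hetero-Diels-Alder loss of sulfur dioxide from a sultine to a diene.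

B: So what did the forecaster make of the two breaking bonds?

A: It reasoned that the carbon-sulfur bond was the longer and weaker of the pair. It expected the pyridyl ring to delocalize any radical or cationic character developing at C7. The carbon-sulfur bond should therefore be the more stretched at the transition state, while the carbon-oxygen bond at the methylene should be stretched only moderately.

B: And the energy, and the look of the transition state?

A: The forecaster expected pyridyl conjugation in the product diene to help keep the barrier down. It judged the enthalpy change close to neutral, so it reasoned that the transition state would be central.

B: Start with the geometry. What happens at the sulfur end of the ring?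

A: The calculation starts from a C7-S4 distance of 1.96 Å at the reactant end of the path and arrives at a C7-S4 distance of 2.42 Å at the transition state. The forecast of 2.60 Å for C7-S4 is 0.18 Å longer than the calculated value.

B: And the oxygen end?

A: There the optimised ring has a C8-O5 distance of 1.45 Å at the reactant end of the path, and the saddle point has a C8-O5 distance of 1.89 Å at the transition state. As for the carbon-oxygen stretch, the forecast of 2.00 Å for C8-O5 is 0.11 Å longer than the calculated value and counts as a hit.

B: What motion carries the structure across the saddle point?

A: The structure has a single imaginary frequency of 422i cm-1, and the path has a single stage. Of the stretching of the two breaking bonds in the imaginary mode, C8-O5 makes up 89%.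

B: And the bonding at the saddle point?

A: Charges are IAO charges and bond orders are Wiberg bond orders in the IAO basis, at B3LYP-D3(BJ)/def2-SVP. For the two breaking bonds, the bond order of C8-O5 at the transition state, 0.46, is larger than that of C7-S4, 0.34. The carbon chain shows a C7-C1 bond order of 1.37 at the transition state, a C9-C8 bond order of 1.35 and a C1-C9 bond order of 1.47. The link between sulfur and oxygen shows an O5-S4 bond order of 1.10.

B: Do the charges on those two atoms add anything?

A: O5 carries a charge of -0.55 e on O5 at the reactant end of the path, then a charge of -0.64 e on O5 at the transition state. S4 carries a charge of 1.22 e on S4 at the reactant end of the path, then a charge of 1.21 e on S4 at the transition state.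

B: Where on the path does that place the structure?

A: C7-S4 has covered 58% of the way to its product bond order, and C8-O5 has covered 50% of the way to its product bond order. The two breaking bonds have made 54% of their change in bond order on average, with a synchronicity of 0.93 at the transition state. The blind forecast that the transition state would be central holds: this is a central transition state.

B: That leaves the height of the climb.

A: The level is ωB97M-V/def2-TZVP//B3LYP-D3(BJ)/def2-SVP in the gas phase and the energies are given in enthalpy, unless something else is named; a barrier is counted from the minimum at the reactant end of the path. For this loss of sulfur dioxide the calculation gives a 19.7 kcal/mol barrier in enthalpy above the minimum at the reactant end of the path at ωB97M-V/def2-TZVP//B3LYP-D3(BJ)/def2-SVP in the gas phase. The blind forecast of 21.0 kcal/mol for the barrier in enthalpy above the minimum at the reactant end of the path at ωB97M-V/def2-TZVP//B3LYP-D3(BJ)/def2-SVP in the gas phase lies 1.3 kcal/mol over the calculated value and counts as a hit.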